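The carbons of the bonds to make and break in this step are all labelled in `C[CH2:9][CH:6](N)/[CH:4]=[CH:3]\[CH3:1]>>N/[CH:6]=[CH:4]/[CH:3]=[CH2:1].C[CH3:9]`: C9-H1 forms, while C1-H1 and C6-C9 break. By its class are meant the steps of two public data sets, computed anew, that share its pattern of bonds formed, broken and changed in order between the same elements.

The starting material is an open-chain amine with six carbons in its main chain and one carbon-carbon double bond. It has no ring, and no atom carries a formal charge as drawn. C6 is the carbon that carries the amino group. It also bears one hydrogen, the alkene carbon C4 and an ethyl group, which is attached through C9. C9 is the methylene carbon of that ethyl group, with a methyl group at its other end. C4 and C3 are the two carbons of the double bond, each with one hydrogen, and the double bond is drawn cis, with C6 and C1 on the same side. C1 is a methyl carbon on C3, and H1 is one of its three hydrogens. Beyond hydrogen and the chain itself, nothing sits on C1, C3 or C4. The amino group is absent from the list of changing bonds: its nitrogen stays on C6 and keeps both of its hydrogens.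

H1 moves from C1 to C9, and the ethyl group leaves C6. Along the chain, C1-C3 rises to a double bond, C4-C3 drops to a single bond, and C6-C4 rises to a double bond. At the saddle point the reacting atoms form a ring of six atoms: H1, C1, C3, C4, C6 and C9.

One molecule gives two. Ethane is new, with the former H1 on C9, and so is a four-carbon diene with a methylene end at C1 and the amino group on C6 at its other end, drawn trans across C6-C4.

Gas phase, electronic energies, barriers from the minimum at the reactant end of the path; the geometries come from B3LYP-D3(BJ)/def2-SVP. The barrier of this step: 69.1 kcal/mol at M06-2X/def2-TZVP; 70.8 kcal/mol at ωB97M-V/def2-TZVP; the move, +1.7 kcal/mol. That move has a median of +1.0 kcal/mol in its class (30 steps computed alike) and runs from +0.4 kcal/mol to +1.8 kcal/mol in eight of ten: this step lies inside that span. Add the class's median to a barrier at M06-2X/def2-TZVP: in eight of ten or more of these steps the sum lay within 0.8 kcal/mol of the barrier at ωB97M-V/def2-TZVP; on a next step of the class allow for as much. For this step too the sum came within the allowance: 70.1 kcal/mol, 0.7 kcal/mol from its barrier at ωB97M-V/def2-TZVP; without the median added the miss is 1.7 kcal/mol; this step is one of the 30 steps counted.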